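`C/[C:5]([C:2](=O)[CH3:6])=[C:7](/C)N`

Let us draw the ring in which the bonds change: at the saddle point the reacting atoms C6, C2, C5 and C7 close a ring of four. We start from `C/[C:5]([C:2](=O)[CH3:6])=[C:7](/C)N`. The methyl carbon C6 sits on the carbonyl carbon C2, C2 is bonded to C5, and C5 carries a double bond to C7, the carbon that bears the amino group and a methyl group.

What has to happen to reach `C[C:5](=[C:2]=O)[C:7](C)(N)[CH3:6]`? The methyl group walks across. C6-C2 breaks and C6-C7 forms. As drawn, C2-C5 rises to a double bond, so that C2 ends up doubly bonded on both sides, to its oxygen and to C5. C5-C7 drops to a single bond, and C7 now holds four single bonds: to C5, to nitrogen, to its old methyl group and to C6.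

We have one saddle point and the two minima beside it, all optimised at B3LYP-D3(BJ)/def2-SVP, and the further levels are single points on those same structures. So we write our questions on the board. How high is the climb when a methyl group is handed over across a ring of this kind? How does the number read at each of the levels? What does the dispersion term contribute?

Before any energy goes on the board, we fix the convention: barriers are counted from the minimum at the reactant end of the path; unless something else is named they are given in electronic energy, in the gas phase, at B3LYP-D3(BJ)/def2-SVP.

Now the barriers, with the two levels that share a basis set ahead of the remaining one: with the saddle point and the minima on both sides kept as optimised at B3LYP-D3(BJ)/def2-SVP, the barrier in electronic energy above the minimum at the reactant end of the path in the gas phase comes to 68.8 kcal/mol at B3LYP-D3(BJ)/def2-SVP, 69.3 kcal/mol at B3LYP/def2-SVP and 70.2 kcal/mol at ωB97M-V/def2-TZVP.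

The reaction energies get their own corner. For the geometry's own level we write down a reaction energy in electronic energy between the minima at the two ends of the path at B3LYP-D3(BJ)/def2-SVP in the gas phase that comes to 15.4 kcal/mol. Stripped of the dispersion term, the calculation gives a reaction energy in electronic energy between the minima at the two ends of the path at B3LYP/def2-SVP//B3LYP-D3(BJ)/def2-SVP in the gas phase that comes to 16.1 kcal/mol. The remaining level yields a reaction energy in electronic energy between the minima at the two ends of the path at ωB97M-V/def2-TZVP//B3LYP-D3(BJ)/def2-SVP in the gas phase that comes to 11.5 kcal/mol.

Then the shifts against the geometry's own level, in the same order. As for the dispersion term, at B3LYP-D3(BJ)/def2-SVP, in electronic energy, the D3(BJ) dispersion term moves the barrier, counted from the minimum at the reactant end of the path, by 0.5 kcal/mol, which counts as about the same. For the last level, going from B3LYP-D3(BJ)/def2-SVP to ωB97M-V/def2-TZVP//B3LYP-D3(BJ)/def2-SVP, in electronic energy in the gas phase, raises the barrier, counted from the minimum at the reactant end of the path, by 1.4 kcal/mol.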